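`Fc1c(F)c(F)c([N:8]=[N+:3]=[N-:7])c(F)c1F.C[C:2](C(=O)C(F)(F)F)=[CH2:5]`

What does the group on C2 do to the addition of the azide `[N-:7]=[N+:3]=[N:8]c1c(F)c(F)c(F)c(F)c1F` across a terminal double bond? In both reactions N8 carries the pentafluorophenyl ring and N7 is the terminal nitrogen of the azide chain. C2 carries a methyl group and the varied group, and C5 is the methylene end of the double bond. The trifluoroacetyl member is drawn `Fc1c(F)c(F)c([N:8]=[N+:3]=[N-:7])c(F)c1F.C[C:2](C(=O)C(F)(F)F)=[CH2:5]>>C[C@:2]1(C(=O)C(F)(F)F)[N:8](c2c(F)c(F)c(F)c(F)c2F)[N:3]=[N:7][CH2:5]1` and the cyanomethyl member `Fc1c(F)c(F)c([N:8]=[N+:3]=[N-:7])c(F)c1F.C[C:2](CC#N)=[CH2:5]>>C[C@:2]1(CC#N)[N:8](c2c(F)c(F)c(F)c(F)c2F)[N:3]=[N:7][CH2:5]1`. N8-C2 forms, N7-C5 forms, and a ring of five atoms closes. The change therefore sits directly on an atom that gains a bond. In the trifluoroacetyl member the carbonyl carbon is bonded to C2 itself, while in the cyanomethyl member a methylene carbon stands between C2 and the cyano group.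

From these structures one would expect the cyano group to pull only inductively across the saturated carbon, and the alkene should behave like an ordinary terminal olefin. The forecaster reasoned that the trifluoroacetyl carbonyl would be conjugated with the double bond and would drag the empty orbital of the alkene down. It expected that orbital to gather on C5 and the frontier gap to narrow. The forecaster concluded that the trifluoroacetyl member would have the lower barrier, and it guessed a size for the gap.

Unless the sentence names something else, read every energy as electronic energy at ωB97M-V/def2-TZVP on geometries from B3LYP-D3(BJ)/def2-SVP in the gas phase and every barrier as measured from the separated molecules. The blind forecast that the trifluoroacetyl member would have the lower barrier holds: the barrier in electronic energy above the separated molecules at ωB97M-V/def2-TZVP//B3LYP-D3(BJ)/def2-SVP in the gas phase for the trifluoroacetyl member, 15.0 kcal/mol, is lower than that for the cyanomethyl member, 16.9 kcal/mol. On the size of the gap, the blind forecast of 4.0 kcal/mol for the gap by which the trifluoroacetyl member would lie below the other, both barriers taken in electronic energy above the separated molecules at ωB97M-V/def2-TZVP//B3LYP-D3(BJ)/def2-SVP in the gas phase, came out 2.1 kcal/mol too large. Across this one change in the group on C2, the barrier in electronic energy above the separated molecules at ωB97M-V/def2-TZVP//B3LYP-D3(BJ)/def2-SVP in the gas phase of the cyanomethyl member lies 1.9 kcal/mol above that of the trifluoroacetyl member.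

At the transition states, bond orders are Wiberg bond orders in the IAO basis and charges are IAO charges, at B3LYP-D3(BJ)/def2-SVP. The transition state is early in both members. The varied group stands on C2. The next bond to ask about is N8-C2. The optimised structures have an N8-C2 distance of 2.25 Å at the transition state of the trifluoroacetyl member and an N8-C2 distance of 2.22 Å at the transition state of the cyanomethyl member. The other new bond, N7-C5, joins the terminal nitrogen to the methylene end. Here N7-C5 at the transition state of the trifluoroacetyl member, 1.94 Å, is shorter than that bond at the transition state of the cyanomethyl member, 2.02 Å. Within the one member, at the transition state of the trifluoroacetyl member, N7-C5 is further along than N8-C2. In the other, N7-C5 at the transition state of the cyanomethyl member, 2.02 Å, is shorter than N8-C2, 2.22 Å.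

The charges start at the carbon that carries the varied group: the charge on C2 at the transition state of the cyanomethyl member, 0.08 e, is more positive than that at the transition state of the trifluoroacetyl member, 0.01 e. On the methylene end, the charge on C5 at the transition state of the trifluoroacetyl member, -0.25 e, is more positive than that at the transition state of the cyanomethyl member, -0.28 e. The two nitrogens complete the set: the charge on N8 at the transition state of the trifluoroacetyl member, -0.18 e, is more positive than that at the transition state of the cyanomethyl member, -0.21 e, and the charge on N7 at the transition state of the trifluoroacetyl member, -0.12 e, and that at the transition state of the cyanomethyl member, -0.12 e, are about the same.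

At the end of the path, the reaction energy in electronic energy between the separate, relaxed molecules of the two sides at ωB97M-V/def2-TZVP//B3LYP-D3(BJ)/def2-SVP in the gas phase for the trifluoroacetyl member, -23.8 kcal/mol, is higher than that for the cyanomethyl member, -32.0 kcal/mol. A second pair of barriers comes from the level of the geometries: the barrier in electronic energy above the separated molecules at B3LYP-D3(BJ)/def2-SVP in the gas phase for the trifluoroacetyl member, 7.4 kcal/mol, is lower than that for the cyanomethyl member, 9.9 kcal/mol.

Does the N7-C5 distance at the transition state go along with the barrier here?

In this pair the lower barrier in electronic energy above the separated molecules at ωB97M-V/def2-TZVP//B3LYP-D3(BJ)/def2-SVP in the gas phase goes with the shorter N7-C5 distance at the transition state.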